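Let us start with what is drawn on the board, `F[C:4]([CH2:8][O:3][CH:5]=[CH2:7])=[CH2:6]`. The fluorine sits on C4, the middle carbon of the allyl arm, with the methylene C8 on one side and the terminal methylene C6 on the other. O3 joins C8 to the vinyl arm, C5 and then C7. To reach `F[C:4](=[CH2:8])[CH2:6][CH2:7][CH:5]=[O:3]`, C7-C6 forms and O3-C8 breaks. C5-O3 rises to a double bond and so does C8-C4. C7-C5 drops to a single bond, and C4-C6 drops to a single bond. The six reacting atoms close a ring at the transition state, and its shape is a chair.

What would we expect from the structures alone? The forecaster reasoned that the unsubstituted ether sets the scale for the barrier, and that folding the open chain into the ring should add to the cost. It thought that fluorine on C4 would polarize the allyl arm and would take the barrier below that of the parent. For the reaction energy the forecaster argued that the strong carbonyl group should pay for the exchange of bonds, with fluorine on the new alkene expected to add some stabilization.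

Now we need a convention: what follows is electronic energy at ωB97M-V/def2-TZVP on geometries from B3LYP-D3(BJ)/def2-SVP in the gas phase wherever nothing else is named, with each barrier counted from the reactant at its lowest located minimum. For the saddle point the calculation gives a 34.8 kcal/mol barrier in electronic energy above the reactant at its lowest located minimum at ωB97M-V/def2-TZVP//B3LYP-D3(BJ)/def2-SVP in the gas phase. On the height of the climb, the blind forecast of 26.0 kcal/mol for the barrier in electronic energy above the reactant at its lowest located minimum at ωB97M-V/def2-TZVP//B3LYP-D3(BJ)/def2-SVP in the gas phase came out 8.8 kcal/mol too low. On the balance between the two sides, the blind forecast of -19.0 kcal/mol for the reaction energy in electronic energy between the separate, relaxed molecules of the two sides at ωB97M-V/def2-TZVP//B3LYP-D3(BJ)/def2-SVP in the gas phase came out 0.6 kcal/mol too high, which counts as a hit.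

That was the bare electronic number, and we can walk through the other kinds of energy. Zero-point energy is the vibrational energy that a molecule keeps even in its ground vibrational state. According to the calculation, going from electronic energy to electronic energy with zero-point energy lowers the barrier by 1.5 kcal/mol. Again according to the calculation, going from electronic energy to enthalpy lowers the barrier by 1.9 kcal/mol. With the thermal and entropic terms in place the calculation gives a 34.3 kcal/mol barrier in free energy (harmonic, 1 atm) above the reactant at its lowest located minimum at ωB97M-V/def2-TZVP//B3LYP-D3(BJ)/def2-SVP in the gas phase. When the low modes are treated differently, going from electronic energy to free energy (low modes after Grimme, 1 atm) moves the barrier by 0.8 kcal/mol, which counts as about the same. With the other standard state, going from electronic energy to free energy (harmonic, 1 M) moves the barrier by 0.5 kcal/mol, which counts as about the same.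

Finally, from where do we count? The path itself ends in a minimum of its own on the reactant side, and from that point the calculation gives a 32.3 kcal/mol barrier in electronic energy above the minimum at the reactant end of the path at ωB97M-V/def2-TZVP//B3LYP-D3(BJ)/def2-SVP in the gas phase.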